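Student: Can you take me through the step `N/[N:3]=[C:5](\N)C[CH3:6]>>N[NH:3][C:5]1(N)C[CH2:6]1`: which bonds move, and how high is the climb?

Tutor: Let us begin with what sits on and next to the reacting atoms. Read the left-hand structure from the nitrogen end. A terminal amino group is bound to N3, and N3 is doubly bound to C5. C5 carries a second amino group and a methylene carbon. That methylene carbon is bound to C6, a methyl carbon, and H6 is one of the three hydrogens on C6.

Now read the right-hand structure. N3 is singly bound to C5, and it holds the former H6 beside the terminal amino group. C5 keeps its amino group and its methylene carbon, and it is now bound to C6 as well. C5, the methylene carbon and C6 make a three-membered ring, and C6 has become a methylene carbon itself. So C6-C5 forms, N3-H6 forms, C6-H6 breaks, and C5-N3 drops to a single bond. That makes two bonds that form, one that breaks and one that loses order. At the transition state the reacting atoms form a ring of four atoms.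

What should one make of that from the structures alone? Here is how the forecaster argued, with no numbers at hand. The forecaster reasoned that H6 would have to pass over C5 with both partner bonds badly bent. It argued that orbital alignment in such a four-centre array would be poor. The forecaster assumed that C6-H6 was an unactivated alkyl bond with no adjacent stabilisation. The forecaster thought that the amino group on C5 would offer little help. The forecaster concluded that the barrier would stand above those of typical hydrogen shifts.

The position of the transition state came next in its thinking. The forecaster argued that the product would lose the conjugation of the reactant, and it judged the step to be strongly uphill. It expected this to push the transition state toward the product side, so that the transition state would be late.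

Then there is the sequence. The forecaster reasoned that C6-H6 would have to stretch before N3 could begin to take the hydrogen. It expected C6-H6 to change ahead of N3-H6. The closure of C6 onto C5 was thought to be a different motion that would lag behind the flight of the hydrogen. The forecaster pictured the hydrogen essentially transferred and C6-C5 tightening afterward, which would give a path in two stages through the single saddle.

Keep all of that in mind, and let us walk the path from the reactant end. Energies are given in electronic energy at B3LYP-D3(BJ)/def2-SVP in the gas phase, unless something else is named, and a barrier is counted from the minimum at the reactant end of the path. The bond orders are of Wiberg's kind, in the IAO basis and the charges are IAO charges.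

Where does the transition state lie? The transition state comes at 37% of the stretch of the path in which the bonds change. Look at the atoms around H6 and at the ring closing on C5 there: at 37% of the stretch of the path in which the bonds change the electronic energy at B3LYP-D3(BJ)/def2-SVP in the gas phase is 70.7 kcal/mol above the minimum at the reactant end of the path, with C6-C5 at 2.37 Å (bond order 0.16), N3-H6 at 1.04 Å (0.78), C6-H6 at 2.29 Å (0.10). On its position, the blind forecast that the transition state would be late holds: judged by how far the bond changes have come, the transition state is late.

Now the height of that saddle point. The climb to it comes out as a barrier in electronic energy above the minimum at the reactant end of the path at B3LYP-D3(BJ)/def2-SVP in the gas phase that comes to 70.7 kcal/mol. Beside it stands a barrier in electronic energy above the minimum at the reactant end of the path at ωB97M-V/def2-TZVP//B3LYP-D3(BJ)/def2-SVP in the gas phase that comes to 70.6 kcal/mol. The blind forecast of 85.0 kcal/mol for the barrier in electronic energy above the minimum at the reactant end of the path at B3LYP-D3(BJ)/def2-SVP in the gas phase came out 14.3 kcal/mol too high.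

Do the bonds move one after the other, then? Start with the two bonds to H6. C6-H6 reaches half of its change at 15% of the stretch of the path in which the bonds change, and N3-H6 reaches half of its change at 16% of that stretch. The blind forecast that C6-H6 would change before N3-H6 along the path does not hold: along the path C6-H6 and N3-H6 change together. Now turn to the ring bond. C6-C5 reaches half of its change at 65% of the stretch of the path in which the bonds change. Along the path C6-C5 lags behind N3-H6. Along the path C6-C5 lags behind C6-H6. As for the shape of the whole path, the blind forecast that the path would run in two stages does not hold: along the path the bonds change in one stage.

Follow the new ring bond onward along the path. At 99% of the stretch of the path in which the bonds change the electronic energy at B3LYP-D3(BJ)/def2-SVP in the gas phase is 49.0 kcal/mol above the minimum at the reactant end of the path, with C6-C5 at 1.79 Å (bond order 0.78), N3-H6 at 1.02 Å (0.91), C6-H6 at 2.63 Å (0.00). At 99% of that stretch the path is not yet at its end: the energy there lies 12.8 kcal/mol above the minimum at the product end of the path. The step has a reaction energy of 36.2 kcal/mol in electronic energy between the minima at the two ends of the path at B3LYP-D3(BJ)/def2-SVP in the gas phase.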